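Question: for the step `C[N:8]=[N+:6]=[N-:4].c1cncc(C[C:7]#[CH:5])c1>>C[n:8]1[n:6][n:4][c:7](Cc2cccnc2)[cH:5]1`, how high is the barrier and what does the transition state look like?

The forecaster saw the two structures, the bonds that change, the level, the medium and what was asked; it saw no number from the calculation. The step drawn here, read from left to right, is a 1,3-dipolar cycloaddition of an azide to an alkyne. Partner A is `C[N:8]=[N+:6]=[N-:4]`, which bears N4, N6 and N8, and partner B is `[CH:5]#[C:7]Cc1cccnc1`, which bears C5 and C7. In partner A, N8 carries the methyl group, N6 stands in the middle of the chain and N4 is the terminal nitrogen. In partner B, C5 is the terminal alkyne carbon with its hydrogen, and C7 carries the methylene group that leads to the pyridine ring. Two new bonds must form, N8-C5 and N4-C7, and a ring of five atoms closes through N8, N6, N4, C7 and C5.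

From these structures the forecaster judged the partners electronically unbiased. It reasoned that neither the methyl group nor the pyridylmethyl group should polarize the triple bond much. The forecaster reasoned that an uncatalysed cycloaddition of this kind should be sluggish and should need heat, and it expected a barrier to match. The forecaster expected a transition state slightly asymmetric between the two forming bonds. It mistook N4 for the more nucleophilic end of partner A, which in an azide is the substituted nitrogen, here N8, and so thought N4-C7 should be the shorter of the two. The forecaster reasoned that the methyl group and the lower electrophilicity of N8 should delay N8-C5, which should stay the longer one. The forecaster argued that a strongly exothermic step should reach its transition state early, with the forming bonds still long.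

Now the computed structure. The saddle point has a single imaginary frequency of 409i cm-1. The optimised structure has an N8-C5 distance of 2.18 Å at the transition state. The forecast of 2.30 Å for N8-C5 turned out 0.12 Å too long, which counts as a hit. On the other forming bond, the saddle point has an N4-C7 distance of 2.20 Å, and the forecast of 2.20 Å for N4-C7 turned out exactly right, which counts as a hit. For comparison, the product end of the path has an N8-C5 distance of 1.36 Å at the product end of the path and an N4-C7 distance of 1.36 Å. The imaginary mode divides its motion between the two contacts: N8-C5 makes up 41% of the stretching of the two forming bonds in the imaginary mode, and N4-C7 makes up 59% of the stretching of the two forming bonds in the imaginary mode.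

For the state of the bonds, bond orders are Wiberg bond orders in the IAO basis and charges are IAO charges, at B3LYP-D3(BJ)/def2-SVP. The saddle point shows N8-C5 with a bond order of 0.28 at the transition state and N4-C7 with a bond order of 0.28. Within the partners it shows N8-N6 with a bond order of 1.47, N6-N4 with a bond order of 2.11 and C5-C7 with a bond order of 2.54. N8-C5 has covered 22% of the way to its product bond order, and N4-C7 has covered 21% of the way to its product bond order. The two forming bonds have made 22% of their change in bond order on average. Turning to the position of the saddle point on the path, the blind forecast that the transition state would be early holds: this is an early transition state. The path has a single stage, and along the path N8-C5 and N4-C7 change together.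

Energies come next, and unless something else is named, an energy here is an enthalpy at B3LYP-D3(BJ)/def2-TZVP on geometries from B3LYP-D3(BJ)/def2-SVP in the gas phase and a barrier is counted from the separated molecules. Over the whole step the calculation has a reaction energy that comes to -64.7 kcal/mol in enthalpy between the separate, relaxed molecules of the two sides at B3LYP-D3(BJ)/def2-TZVP//B3LYP-D3(BJ)/def2-SVP in the gas phase. The cost of reaching the saddle point splits between the two partners. The electronic distortion energy of partner A at B3LYP-D3(BJ)/def2-SVP in the gas phase, 18.2 kcal/mol, is larger than that of partner B, 7.9 kcal/mol. The 18.2 kcal/mol of electronic energy to distort partner A, the 7.9 kcal/mol of electronic energy to distort partner B and the electronic interaction energy of -11.8 kcal/mol between them add up to the barrier of 14.3 kcal/mol in electronic energy above the separated molecules at B3LYP-D3(BJ)/def2-SVP in the gas phase. Solvent is the next question. Going from the gas phase to a conductor-like polarizable continuum model of toluene at B3LYP-D3(BJ)/def2-SVP, in electronic energy, raises the barrier, counted from the separated molecules, by 1.1 kcal/mol. Going from the gas phase to a conductor-like polarizable continuum model of acetonitrile at B3LYP-D3(BJ)/def2-SVP, in electronic energy, raises the barrier, counted from the separated molecules, by 1.8 kcal/mol. Last comes the enthalpy of the climb itself. Level after level on the same structures (the saddle point and the minima on both sides, from B3LYP-D3(BJ)/def2-SVP), the barrier in enthalpy above the separated molecules in the gas phase reads 14.6 kcal/mol at B3LYP-D3(BJ)/def2-SVP, 20.1 kcal/mol at M06-2X/6-311+G(d,p), 18.5 kcal/mol at M06-2X/6-31G(d), 20.0 kcal/mol at ωB97X-D/6-311+G(d,p) and 18.2 kcal/mol at B3LYP-D3(BJ)/def2-TZVP. The blind forecast of 25.0 kcal/mol for the barrier in enthalpy above the separated molecules at B3LYP-D3(BJ)/def2-TZVP//B3LYP-D3(BJ)/def2-SVP in the gas phase turned out 6.8 kcal/mol too high.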